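Start with me at the reactant end of the path, where no bond has begun to change. The reaction as drawn is `CC(C)=[C:8]=[O:3].CS[CH:6]=[C:9]=O>>CS[C@H:6]1[C:8](=C(C)C)[O:3][C:9]1=O`. The step drawn here, read from left to right, is a [2+2] cycloaddition of two ketenes to a 4-alkylidene beta-lactone (the diketene type).

What do you have in front of you? Two ketenes, each a chain of three heavy atoms joined by two double bonds. The partner on the left, `CC(C)=[C:8]=[O:3]`, carries two methyl groups on its end carbon. That end carbon is double-bonded to C8, and C8 is double-bonded to O3. The partner on the right, `CS[CH:6]=[C:9]=O`, has C6 double-bonded to C9, and C9 is double-bonded to an oxygen that carries no label.

What sits on the reacting atoms? C6 bears one hydrogen and a methylthio group, with the sulfur attached directly to C6. C9 bears only C6 and its oxygen. C8 bears only O3 and the carbon with the two methyl groups, so those methyl groups stand one atom away from C8. O3 has C8 as its single neighbour.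

Now read across to the product, `CS[C@H:6]1[C:8](=C(C)C)[O:3][C:9]1=O`. Which bonds are new? There are two. C6-C8 forms, joining a carbon of one ketene to a carbon of the other. C9-O3 forms, joining the oxygen of the left partner to the central carbon of the right partner.

And what happens to the double bonds you started with? C6-C9 drops to a single bond, and C8-O3 drops to a single bond. Neither of them breaks, and no other bond in this step breaks.

Walk around the product and you meet C6, C8, O3 and C9 in a four-membered ring. What hangs on that ring? C9 keeps its carbonyl oxygen. C8 keeps its double bond to the carbon with the two methyl groups, and that double bond now stands outside the ring. C6 still has its hydrogen and its methylthio group, and it is drawn as a stereocentre, the only one in the product.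

Counted from the complex of the two partners, the energies are electronic, at B3LYP-D3(BJ)/def2-SVP in the gas phase; how far a bond has come is measured by the share made of its change in Wiberg bond order from end to end of the path. The barrier comes to 24.5 kcal/mol, the reaction energy to -27.7 kcal/mol. At the saddle point C6-C8 measures 2.02 Å (bond order 0.39) and C9-O3 measures 2.12 Å (bond order 0.21). The 251 steps of its class, computed alike, have a median of 33% for how far the two forming bonds have come at the saddle point, and eight of ten lie between 26% and 44%; here it is 30% on the mean: this step lies inside that span. Cut in two at their median reaction energy, -30.8 kcal/mol, these steps part so: the more downhill half has its saddle points at a median of 28%, the other half at 39%: in this class the bonds have come less far at the saddle points of the more downhill steps; this step is of the less downhill half. Three classes, computed alike and ordered by their median reaction energies, each with that median and, behind it, the median of how far the bonds have come at its saddle points: a 1,3-dipolar cycloaddition of a nitrile imine to an alkyne, 149 steps: -107.9 kcal/mol, 15%; this step's class, 251 steps: -30.8 kcal/mol, 33%; an azide-tetrazole ring closure, 382 steps: +0.9 kcal/mol, 36%. In 97 of every 100 steps of this step's class the bond that stands in C6-C8's place is further along at the saddle point than the one in C9-O3's, in 0 the other way round; in 3 the two are level or no call can be made; in this step C6-C8 is the further along. In this step's class the bonds have come within 11 points of the class's median in eight of ten or more of the steps: so much to allow for on a next step of the class; less far the more downhill that next step is. At the more reliable ωB97M-V/def2-TZVP the median reaction energy for the azide-tetrazole ring closure would be about -5 kcal/mol in place of +0.9 kcal/mol, so over half of the steps counted for it are downhill, not uphill.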